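At the reactant end of the path stands an open chain of six carbon atoms, and the whole step as drawn is `O=[C:5]=[CH:2]/[CH:6]=[C:3](/c1ccccn1)[CH:4]=[CH2:1]>>O=[C:5]1[CH2:1][CH:4]=[C:3](c2ccccn2)[CH:6]=[CH:2]1`. C5 carries the oxygen by a double bond and is joined to C2 by a second double bond; these two carbons are the ketene unit. C2 is bonded to C6 by a single bond, C6 to C3 by a double bond, C3 to C4 by a single bond, and C4 to the methylene end C1 by a double bond. C3 also bears the pyridine ring, joined through the ring carbon next to the nitrogen.

The step drawn here, read from left to right, is a six-electron ring closure of a dienylketene to a cyclohexa-2,4-dienone.

What has to change can be read off the two drawings. C5 and C1, the two carbon ends of the chain, are unbonded in the reactant and bonded in the product, so C5-C1 forms and a ring closes. The product has a ring of six atoms. In the same step C5-C2, C6-C3 and C4-C1 each drop to a single bond, while C2-C6 and C3-C4 each rise to a double bond. In the product C5 keeps its oxygen and stands in the ring between C1 and C2, and C3 still bears the pyridine ring.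

How far apart do C5 and C1 stand near the start of the stretch in which the bonds change? The level is B3LYP-D3(BJ)/def2-SVP in the gas phase and the energies are given in electronic energy, unless something else is named; a barrier is counted from the minimum at the reactant end of the path. The bond orders are of Wiberg's kind, in the IAO basis. At 4% of the stretch of the path in which the bonds change the electronic energy at B3LYP-D3(BJ)/def2-SVP in the gas phase is 3.0 kcal/mol above the minimum at the reactant end of the path, with C5-C1 at 2.55 Å (bond order 0.08).

Where along that stretch does the transition state lie? The transition state comes at 38% of the stretch of the path in which the bonds change, and judged by how far the bond changes have come, the transition state is early.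

What is there to look at in the molecule at that point? The distance between the two chain ends is again the one to read. At 38% of the stretch of the path in which the bonds change the electronic energy at B3LYP-D3(BJ)/def2-SVP in the gas phase is 6.4 kcal/mol above the minimum at the reactant end of the path, with C5-C1 at 2.21 Å (bond order 0.28).

How high is the pass between the two ends of the path? The climb comes out as a barrier of 6.4 kcal/mol in electronic energy above the minimum at the reactant end of the path at B3LYP-D3(BJ)/def2-SVP in the gas phase. Beside it stands a barrier of 10.2 kcal/mol in electronic energy above the minimum at the reactant end of the path at ωB97M-V/def2-TZVP//B3LYP-D3(BJ)/def2-SVP in the gas phase.

At which point of the stretch has the new bond gone through the midpoint of its change? C5-C1 reaches half of its change at 55% of the stretch of the path in which the bonds change.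

Does the path stop at an intermediate on its way from one end to the other? The path runs in one stage.

How close do C5 and C1 stand at the last point to look at? At 94% of the stretch of the path in which the bonds change the electronic energy at B3LYP-D3(BJ)/def2-SVP in the gas phase is 19.1 kcal/mol below the minimum at the reactant end of the path, with C5-C1 at 1.66 Å (bond order 0.89). The point at 94% of that stretch is not the path's end: its energy stands 8.7 kcal/mol above the minimum at the product end of the path. The calculation gives a reaction energy of -27.8 kcal/mol in electronic energy between the minima at the two ends of the path at B3LYP-D3(BJ)/def2-SVP in the gas phase.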